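Notes to self, starting at the reactant end of the path, where every bond is still as drawn. The reactant is `N/[N:6]=[C:9](\N)C[C:2](=O)[NH2:4]`. Reading along the chain: a terminal amino group sits on N6, N6 is double-bonded to C9, C9 carries its own amino group and a methylene group, and that methylene group leads to the carbonyl carbon C2. C2 holds the oxygen and the amide nitrogen N4.

The product is `N[N:6]([C:9]1(N)C[C:2]1=O)[NH2:4]`. Comparing the two drawings gives the list of changes. C2-C9 forms, and with the methylene carbon already bridging these two atoms, a ring of three carbons closes. N4-N6 forms, so N6 ends up carrying two amino groups. C2-N4 breaks, which takes the amino group off the carbonyl carbon. C9-N6 drops to a single bond. The four reacting atoms C2, N4, N6 and C9 make up a ring of four at the transition state. In effect the amino group N4 is handed from C2 to N6 within the same step that joins the two carbons.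

Questions I want answered on the way. Where do the three main bonds stand at a point near the start of the stretch, and what is the energy there? Where on the path does the transition state lie, and how high is it? Do C2-C9 and C2-N4 change at once or one after the other? What do the atoms look like at the product end?

Conventions, so I do not trip over them when rereading: by bond order is meant the Wiberg bond order in the IAO basis, by charge the IAO charge. Also, the level is B3LYP-D3(BJ)/def2-SVP in the gas phase and the energies are given in electronic energy, unless something else is named; a barrier is counted from the minimum at the reactant end of the path.

Things to look at in the molecule at the opening point: the gap between the two carbons, the gap between the two nitrogens, and the amide bond. The calculation gives the following: 25% into the stretch of the path in which the bonds change, the electronic energy at B3LYP-D3(BJ)/def2-SVP in the gas phase stands at 40.8 kcal/mol above the minimum at the reactant end of the path; C2-C9 is 2.19 Å long (bond order 0.07), N4-N6 is 2.49 Å long (0.01), C2-N4 is 1.44 Å long (1.01).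

Next thing to locate is the top of the path. According to the calculation, the transition state lies at 67% of the stretch of the path in which the bonds change. Its height comes out as a barrier of 109.8 kcal/mol in electronic energy above the minimum at the reactant end of the path at B3LYP-D3(BJ)/def2-SVP in the gas phase. A single-point check on the same geometry gives a barrier of 110.6 kcal/mol in electronic energy above the minimum at the reactant end of the path at ωB97M-V/def2-TZVP//B3LYP-D3(BJ)/def2-SVP in the gas phase.

Now the question of sequence for the carbon-carbon bond and the amide bond. In the calculation, along the path C2-C9 changes before C2-N4. On the overall shape, the path runs in two stages through a single transition state, with no minimum between them.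

Finally the product end. What to check there: whether the three-membered ring is closed, whether N4 sits on N6, and what distance separates N4 from the carbonyl carbon. The calculation has it that 99% into the stretch of the path in which the bonds change, the electronic energy at B3LYP-D3(BJ)/def2-SVP in the gas phase stands at 92.6 kcal/mol above the minimum at the reactant end of the path; C2-C9 is 1.49 Å long (bond order 0.90), N4-N6 is 1.44 Å long (1.00), C2-N4 is 2.24 Å long (0.13).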